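`Cl[C:8]1=[CH:6]CC[CH:1]=[CH:5]1.N#C[C:2]#[C:3]C#N>>N#C[C:2]1=[C:3](C#N)[C@@H:1]2CC[C@H:6]1[C:8](Cl)=[CH:5]2`

`C[C:8]1=[CH:6]CC[CH:1]=[CH:5]1.N#C[C:2]#[C:3]C#N>>C[C:8]1=[CH:5][C@@H:1]2CC[C@H:6]1[C:2](C#N)=[C:3]2C#N`

Read from left to right, both reactions drawn here are of one class: each is a Diels-Alder reaction with an alkyne as the dienophile.

The chloro member and the methyl member share one dienophile, dicyanoacetylene, in which the alkyne carbons C2 and C3 each carry a cyano group. They also share the skeleton of the diene: a six-membered carbocycle with two conjugated double bonds and two methylene groups. In that ring the double bonds are C6-C8 and C5-C1, joined through the single bond C8-C5, and the two methylene groups link C6 to C1. In both reactions two bonds form, C6-C2 and C1-C3, and no bond breaks outright. C6-C8 and C5-C1 each drop to a single bond, C8-C5 rises to a double bond, and C2-C3, triple in the alkyne, is a double bond in the product. The one group that is changed stands on C8: a chlorine atom in the chloro member, a methyl group in the methyl member. C8 forms neither new bond; it is bonded directly to C6, an end of the diene and a partner in C6-C2. Each product is bicyclic, with three two-carbon bridges joining the bridgehead carbons C1 and C6. One bridge is C2-C3 with its two cyano groups, one is C8-C5 with the changed group on C8, and one is the pair of methylene groups.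

Which barrier is the lower is said only for gaps over 1.0 kcal/mol; the level B3LYP-D3(BJ)/def2-SVP and the gas phase apply to every barrier here; the geometries come from B3LYP-D3(BJ)/def2-SVP for both kinds of energy, the harmonic frequencies from the same level; both members' barriers are counted from the separated molecules; a free energy here means 298.15 K and an ideal gas at 1 atm for every molecule; at the saddle point the two molecules move as one: of two molecules' translation and rotation only one molecule's is left, and the free energy counts that loss where the electronic energy does not.

The chloro member's barrier stands at 9.5 kcal/mol and the methyl member's at 8.0 kcal/mol in electronic energy; between the two lies a gap of 1.5 kcal/mol, the methyl member being the lower.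

In free energy the calculation gives 21.4 kcal/mol for the chloro member and 19.4 kcal/mol for the methyl member; between the two lies a gap of 2.0 kcal/mol, the methyl member being the lower.

With the change of the kind of energy the chloro member's barrier moves by +11.9 kcal/mol and the methyl member's by +11.4 kcal/mol; the methyl member's barrier less the chloro member's makes a gap of -1.5 kcal/mol before the change and of -2.0 kcal/mol after, a move of 0.5 kcal/mol.

Over 67 counted pairs, made of 89 reactions of this class, the sizes of the moves have these medians: 12.2 kcal/mol for a barrier, 0.3 kcal/mol for a gap; for eight of ten gaps the move is 0.7 kcal/mol or less; of the 44 pairs whose gap is called in electronic energy, the order in free energy is the same in 41, the reverse in none and too close to call in 3; this pair is among those counted.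

For a further pair of this class, the gap in free energy is estimated as the gap in electronic energy, plus or minus 0.7 kcal/mol in eight cases of ten; the barriers themselves move at least twice as far: 12.2 kcal/mol in the median against 0.3 kcal/mol; how true the harmonic treatment is lies outside these numbers.

This pair's gap moves by 0.5 kcal/mol, within the allowance of 0.7 kcal/mol; and the order stands: the lower barrier is the methyl member's in electronic energy and in free energy.

How often such an estimate holds was counted on some computed cases of the class; for further cases it may hold less often.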